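Start from the reactant `C=N[C:6](C)([N:2](C=[NH2+])[NH-:8])[CH3:9]`. C6 is a saturated carbon with four substituents: a nitrogen that belongs to a methylene imine unit, an unlabelled methyl group, the methyl group C9 that carries H9, and the nitrogen N2. N2 in turn bears two things, a formamidinium-type carbon that ends in a positively charged amino group, and the nitrogen N8, which is drawn with one hydrogen and a negative formal charge. The charged N8 and the hydrogen H9 are thus linked through the chain N8, N2, C6, C9.

The products are `C=N[C:6](C)=[CH2:9]` and `N/C=[N:2]/[NH2:8]`. Reading one side against the other, C9-H9 breaks, C6-N2 breaks and N8-H9 forms. C6-C9 rises to a double bond, as does the bond from N2 to the formamidinium-type carbon, while that carbon's bond to the amino group drops to a single bond. The molecule splits into an alkene fragment that keeps the imine nitrogen, and a fragment in which N8 now holds two hydrogens.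

Three things are open. Where on the path does the transition state lie? Do the three bonds change as one event or in sequence? How high is the climb?

Two conventions come in here: charges are IAO charges and bond orders are Wiberg bond orders in the IAO basis, and unless something else is named, an energy here is an electronic energy at B3LYP-D3(BJ)/def2-SVP in the gas phase, and a barrier is counted from the minimum at the reactant end of the path.

Look now at the hydrogen between C9 and N8, and at the link from C6 to N2. In the calculation, 24% into the stretch of the path in which the bonds change, the electronic energy at B3LYP-D3(BJ)/def2-SVP in the gas phase stands at 13.7 kcal/mol above the minimum at the reactant end of the path; N8-H9 is 1.93 Å long (bond order 0.10), C9-H9 is 1.12 Å long (0.85), C6-N2 is 1.80 Å long (0.60).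

What does the sequence of the bonds look like over the whole stretch? For the carbon-nitrogen link against the hydrogen's old bond, along the path C9-H9 lags behind C6-N2. For the two bonds to the hydrogen itself, along the path C9-H9 and N8-H9 change together.

Where is the top? The computed path shows that the transition state comes at 61% of the stretch of the path in which the bonds change, and judged by how far the bond changes have come, the transition state is central.

How high is it? The path's own level yields an 18.3 kcal/mol barrier in electronic energy above the minimum at the reactant end of the path at B3LYP-D3(BJ)/def2-SVP in the gas phase. A single-point energy on the same geometries gives a 27.7 kcal/mol barrier in electronic energy above the minimum at the reactant end of the path at ωB97M-V/def2-TZVP//B3LYP-D3(BJ)/def2-SVP in the gas phase.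

Beyond the top, what remains to check is whether H9 has settled on N8 and how widely the two fragments stand apart at C6 and N2. Close to the product end, 99% into the stretch of the path in which the bonds change, the electronic energy at B3LYP-D3(BJ)/def2-SVP in the gas phase stands at 4.6 kcal/mol below the minimum at the reactant end of the path; N8-H9 is 1.03 Å long (bond order 0.88), C9-H9 is 2.09 Å long (0.04), C6-N2 is 2.41 Å long (0.06).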